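`c1ccc([CH:7]=[N+:1]=[N-:2])cc1.FC(F)[C:5]#[CH:4]>>FC(F)[C:5]1=[CH:4][N:2]=[N:1][C@H:7]1c1ccccc1`

`COC(=O)[CH:7]=[N+:1]=[N-:2].FC(F)[C:5]#[CH:4]>>COC(=O)[C@@H:7]1[N:1]=[N:2][CH:4]=[C:5]1C(F)F`

The two reactions drawn here belong to one class: read from left to right, each is a 1,3-dipolar cycloaddition of a diazo compound to an alkyne.

The single change between the two structures sits on C7: the phenyl member has a phenyl ring there, and the methoxycarbonyl member has a methyl ester group, bonded through its carbonyl carbon. In both diazo compounds C7 also carries one hydrogen and is double-bonded to N1. N1 has the positive formal charge, and N2, at the end of the chain, has the negative one. The partner is the same in both reactions: a terminal alkyne with the triple bond C5-C4, where C4 bears the hydrogen and C5 bears a difluoromethyl group. Two bonds form in both reactions: C7-C5 and N2-C4. As drawn, none breaks. C7-N1 drops to a single bond, and C5-C4 drops to a double bond. The changed group stands directly on C7, an atom that gains a bond. Each product is a neutral five-membered ring of C7, N1, N2, C4 and C5, with double bonds at N2-N1 and C5-C4. In that ring C7 has four single bonds, one of them to its hydrogen and one to the phenyl ring or the ester group. C4 keeps its hydrogen, and C5 keeps its difluoromethyl group.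

A gap is called only where it is larger than 1.0 kcal/mol; the level and the medium stay the same throughout: B3LYP-D3(BJ)/def2-SVP, in the gas phase; the zero of both barriers is the separated molecules; the geometries come from B3LYP-D3(BJ)/def2-SVP for both kinds of energy, the harmonic frequencies from the same level; to get the zero-point-corrected energy, the harmonic vibrations' zero-point energy is added to the electronic energy.

In electronic energy the barrier is 7.1 kcal/mol for the phenyl member and 11.6 kcal/mol for the methoxycarbonyl member: the two lie 4.5 kcal/mol apart, and the phenyl member has the lower barrier.

The phenyl member comes to a barrier of 8.1 kcal/mol in the zero-point-corrected energy, the methoxycarbonyl member to one of 12.5 kcal/mol; between the two lies a gap of 4.4 kcal/mol, the phenyl member being the lower.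

Going from electronic energy to the zero-point-corrected energy, the barrier of the phenyl member moves by +1.0 kcal/mol, that of the methoxycarbonyl member by +0.9 kcal/mol; taken as the methoxycarbonyl member's barrier less the phenyl member's, the gap is +4.5 kcal/mol in electronic energy and +4.4 kcal/mol in the zero-point-corrected energy, a move of 0.1 kcal/mol.

With 327 pairs of 313 reactions of this class counted, the median size of a barrier's move is 1.1 kcal/mol, that of a gap's move 0.2 kcal/mol; 0.3 kcal/mol or less holds for eight of ten gaps; of the 226 pairs whose gap is called in electronic energy, the order is kept in the zero-point-corrected energy by 219, turned round by none and too close to call for 7; this pair is one of those counted.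

For a further pair of this class, the gap in the zero-point-corrected energy is estimated as the gap in electronic energy, plus or minus 0.3 kcal/mol in eight cases of ten; against a gap's 0.2 kcal/mol, a barrier's own median move is 1.1 kcal/mol: twice as much or more; none of these numbers says how accurate the harmonic treatment is.

For this pair the gap's move is 0.1 kcal/mol: within the 0.3 kcal/mol of eight in ten; and the order stands: the lower barrier is the phenyl member's in electronic energy and in the zero-point-corrected energy.

How often such an estimate holds was counted on some computed cases of the class; for further cases it may hold less often.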